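`FC(F)(F)/[CH:1]=[CH:9]/[CH:7]=[CH2:6].FC(F)[CH:5]=[O:4]`

One group differs between the two reactions: the substituent on the aldehyde carbon C5 is difluoromethyl in `O=CC(F)F` and 2-chlorophenyl in `O=Cc1ccccc1Cl`. The partner in each case is the same diene, `C=C/C=C/C(F)(F)F`. For the difluoromethyl member the reaction is drawn as `FC(F)(F)/[CH:1]=[CH:9]/[CH:7]=[CH2:6].FC(F)[CH:5]=[O:4]>>FC(F)[C@@H:5]1[CH2:6][CH:7]=[CH:9][C@@H:1](C(F)(F)F)[O:4]1`.

What can be read from this drawing? The methylene end C6 bonds to C5, and C1, the carbon bearing the trifluoromethyl group, bonds to O4, so a six-membered ring closes. C7-C9 rises to a double bond, while C6-C7, C9-C1 and C5-O4 each drop to a single bond. The changed group thus stands directly on C5, an atom that gains a bond.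

That leaves three things to establish. How high is the barrier with each group? What do the two transition states look like, bond by bond? Where does each reaction end?

An energy means nothing until its basis is fixed: unless something else is named, barriers are counted from the separated molecules and given in electronic energy, in the gas phase, at ωB97M-V/def2-TZVP//B3LYP-D3(BJ)/def2-SVP. With the group on C5 exchanged, from the 2-chlorophenyl member to the difluoromethyl member the barrier in electronic energy above the separated molecules at ωB97M-V/def2-TZVP//B3LYP-D3(BJ)/def2-SVP in the gas phase goes down by 4.3 kcal/mol, from 26.5 kcal/mol to 22.2 kcal/mol.

A pair of barriers still leaves the saddle points themselves unexamined, and these need inspecting one at a time. In the difluoromethyl member the reacting atoms form a ring of six atoms, exo. In the 2-chlorophenyl member the reacting atoms form a ring of six atoms, exo.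

For everything on bonds and atoms, the charges are IAO charges and the bond orders are of Wiberg's kind, in the IAO basis, at B3LYP-D3(BJ)/def2-SVP. The bond to ask about next is C6-C5, which ends on the carbon carrying the changed group. Then comes C1-O4, which closes the ring through the oxygen of that same carbonyl. How far have these two bonds come, and what charges stand on the four atoms they join? The two members are about the same in the mean share of their change in bond order that the two forming bonds have made, the charge on C6, the charge on C1, the charge on C5 and the charge on O4, all at the transition state.

Mean values can conceal an uneven pair, so how evenly do the bonds change within each member? The synchronicity at the transition state of the difluoromethyl member, 0.86, is smaller than that at the transition state of the 2-chlorophenyl member, 1.00. And which of the two new bonds stands further on in the 2-chlorophenyl member? C1-O4 and C6-C5 are about equally far along at the transition state of the 2-chlorophenyl member.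

Now the far end of the path: where does each step finish? The reaction energy in electronic energy between the separate, relaxed molecules of the two sides at ωB97M-V/def2-TZVP//B3LYP-D3(BJ)/def2-SVP in the gas phase for the difluoromethyl member, -34.2 kcal/mol, is lower than that for the 2-chlorophenyl member, -26.9 kcal/mol.

One doubt remains: how far does the gap between the barriers hang on the method? For the pair once more, the barrier in electronic energy above the separated molecules at B3LYP-D3(BJ)/def2-SVP in the gas phase for the 2-chlorophenyl member, 20.4 kcal/mol, is higher than that for the difluoromethyl member, 15.0 kcal/mol.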